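`[N-:9]=[N+:8]=[O:5].c1ccc(CC[C:7]#[CH:1])cc1`

Two new bonds have to be made in this step, O5-C1 and N9-C7, and the drawing shows where they go: `[N-:9]=[N+:8]=[O:5].c1ccc(CC[C:7]#[CH:1])cc1>>c1ccc(CC[c:7]2[n:9][n:8][o:5][cH:1]2)cc1`. The step drawn here, read from left to right, is a 1,3-dipolar cycloaddition of nitrous oxide to an alkyne. Nitrous oxide is a chain of three atoms: N9 at one end with the formal negative charge, N8 in the middle with the formal positive charge, and O5 at the other end, with a double bond drawn on each side of N8. The alkyne is a terminal one. C1 is its end carbon and bears one hydrogen, and a triple bond joins it to C7, the inner carbon. Two methylene groups link C7 to a phenyl group. O5 of the nitrous oxide joins the carbon with the hydrogen, and N9 joins the carbon with the chain. O5-N8 drops to a single bond, and C1-C7 drops to a double bond. New in the product is a neutral ring of five atoms, in which C1 bears its hydrogen and O5, and C7 bears its chain and N9. The two barriers told here count from the separated molecules; in this class two molecules meet at the saddle point; all at B3LYP-D3(BJ)/def2-SVP in the gas phase, the geometries and harmonic frequencies too. At absolute zero the vibrations still hold energy, the zero-point energy; its change up to the saddle point corrects the electronic barrier. A correction of +0.8 kcal/mol leads from this step's barrier of 23.3 kcal/mol in electronic energy to 24.1 kcal/mol with zero-point energy. The corrections of 119 counted steps of the class have a median of +0.6 kcal/mol; four fifths lie from +0.5 kcal/mol to +0.7 kcal/mol; the step told here lies over that range. On a further step of the class add 0.6 kcal/mol to the electronic barrier and keep a margin of 0.1 kcal/mol: that held in at least four of five counted steps. On this step the rule predicts 23.9 kcal/mol, the calculation finds 24.1 kcal/mol, 0.2 kcal/mol away, outside the margin.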